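Which bonds have to be made and broken in `c1c[c:9]2[c:5]([cH:8][cH:6]1)[CH2:2][C@H:3]2C1CC1>>c1c/[c:9](=[CH:3]\C2CC2)[c:5](=[CH2:2])[cH:8][cH:6]1`, and how far does the barrier of this step depend on the calculation behind it?

As drawn, from left to right, this step is an electrocyclic ring opening of a cyclobutene.

Let us start from the bonds. C2-C3 breaks, and it is the one bond that does. No bond forms between atoms that were apart in the reactant; the other five changes are changes of order between atoms already joined. C2-C5 rises to a double bond, and so does C9-C3. C9-C5 drops to a single bond, C5-C8 drops to a single bond as well, and C6-C8 rises to a double bond.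

Now look at the reactant. It is a benzene ring fused to a four-membered ring, and C9 and C5 are the two carbons that the rings share. C2 and C3 complete the four-membered ring, with C2 on C5 and C3 on C9. C2 is a methylene carbon with two hydrogens. C3 carries one hydrogen and a cyclopropyl group, and it is the one stereocentre of the molecule as drawn. C8 stands next to C5 in the benzene ring, C6 next to C8, and each carries one hydrogen. The cyclopropyl ring stays intact as drawn.

The product has lost the four-membered ring. Its six-membered carbon ring now carries two exocyclic double bonds on neighbouring carbons: C5 bears the methylene end C2, and C9 bears C3, which keeps its hydrogen and its cyclopropyl group and is no longer a stereocentre.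

Electronic energies in the gas phase, barriers from the reactant at its lowest located minimum; both levels on geometries from B3LYP-D3(BJ)/def2-SVP.

This step's barrier reads 37.3 kcal/mol at B3LYP-D3(BJ)/def2-SVP and 34.3 kcal/mol at B3LYP-D3(BJ)/def2-TZVP, a move by -3.0 kcal/mol.

Eight of ten of the 208 steps of its class computed alike show a move between -2.4 kcal/mol and -1.6 kcal/mol, with a median of -2.1 kcal/mol: this step lies under the lower end of that span.

A next step of this class computed alike: its barrier at B3LYP-D3(BJ)/def2-SVP plus the class's median, give or take 0.5 kcal/mol, is what to expect at B3LYP-D3(BJ)/def2-TZVP: it held in eight of ten or more of these steps.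

For this step the sum is 35.2 kcal/mol and the barrier at B3LYP-D3(BJ)/def2-TZVP 34.3 kcal/mol: 0.9 kcal/mol apart, outside the allowance; with nothing added the two barriers lie 3.0 kcal/mol apart; this step is one of the 208 steps counted.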